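`CC(=O)N(C)[C@H]1C[C@@H:8]2[CH:3]=[N:5][C@@:7]1(C)[N:6]=[N:1]2`

The forecaster thought of one feature at the outset: a bicycle whose two bridgehead carbons, C7 and C8, are tied to each other by three bridges. The drawing in question is `CC(=O)N(C)[C@H]1C[C@@H:8]2[CH:3]=[N:5][C@@:7]1(C)[N:6]=[N:1]2>>CC(=O)N(C)[C@H]1C[CH:8]=[CH:3][N:5]=[C:7]1C.[N:1]#[N:6]`. The step drawn here, read from left to right, is a retro-Diels-Alder loss of dinitrogen from the bicyclic adduct of an azine and an alkene. Each of the three bridges holds two atoms. One is the nitrogen pair N6 and N1, and one is the pair N5 and C3, joined by a double bond. The third is a saturated two-carbon link, and its carbon next to C7 carries the nitrogen of an acetamide group that also bears a methyl group. C7 itself bears a methyl group, while C8 bears a hydrogen. No atom in either drawing has a formal charge. Reading across the arrow, C7-N6 and N1-C8 break, and the pair N6 and N1 leaves as dinitrogen. Both of these bonds run from a bridgehead carbon to a nitrogen of the same bridge. N6-N1 rises to a triple bond, and in the remaining ring, C8-C3 rises to a double bond, C7-N5 rises to a double bond, and C3-N5 drops to a single bond. That ring holds six atoms.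

The forecaster reasoned that the two breaking bonds would not be equivalent. It argued that the methyl group and the lone pair of N5 should stabilize the imine character developing at C7. It thought that the double bond developing at C8 should be less stabilized. The forecaster expected C7-N6 to be the more advanced bond at the transition state, with N1-C8 lagging. The forecaster judged the driving force to be very large because dinitrogen forms and the remaining ring becomes conjugated. It inferred that the transition state should be early and should resemble the reactant. The forecaster reasoned that the azo bridge should be a poor bond partner and that the departing molecule should be very stable. It expected both points to keep the barrier down, and it thought the entropy of the fragmentation should lower the free-energy barrier slightly further.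

The calculation opens with the bicycle intact. Of the two bonds in question, the optimised reactant has a C7-N6 distance of 1.51 Å at the reactant end of the path and an N1-C8 distance of 1.51 Å. From that geometry the path runs in one stage, over a saddle point with a single imaginary frequency of 508i cm-1. The computed saddle point has a C7-N6 distance of 1.81 Å at the transition state. The forecast of 2.15 Å for C7-N6 came out 0.34 Å too long. The other breaking bond comes with an N1-C8 distance of 1.84 Å. The forecast of 1.95 Å for N1-C8 came out 0.11 Å too long, which counts as a hit. Within the motion across the saddle point, C7-N6 makes up 45% of the stretching of the two breaking bonds in the imaginary mode, and N1-C8 makes up 55% of the stretching of the two breaking bonds in the imaginary mode.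

How far has the fragmentation come at the saddle point, bond by bond? For the electronic description, the charges are IAO charges and the bond orders are of Wiberg's kind, in the IAO basis, at B3LYP-D3(BJ)/def2-SVP. Here the bond order of C7-N6 at the transition state, 0.57, and that of N1-C8, 0.57, are about the same. Around the ring the structure carries a C7-N5 bond order of 1.24 at the transition state, a C8-C3 bond order of 1.24 and a C3-N5 bond order of 1.59. The departing nitrogen pair has an N6-N1 bond order of 2.32. What do the bridgehead atoms carry along the way? The path opens with a charge of 0.17 e on C7 at the reactant end of the path and arrives at a charge of 0.19 e on C7 at the transition state. At the other bridgehead the pair of values is a charge of -0.08 e on C8 at the reactant end of the path and a charge of -0.10 e on C8 at the transition state. Returning to the two breaking bonds, along the path N1-C8 and C7-N6 change together. In the same comparison, N1-C8 and C7-N6 are about equally far along at the transition state, and the two breaking bonds have made 39% of their change in bond order on average at the transition state. As to where the transition state sits on the path, the blind forecast that the transition state would be early holds: the transition state is early.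

The energetics come next. Barriers are counted from the reactant at its lowest located minimum; unless something else is named they are given in free energy (low modes after Grimme, 1 atm), in the gas phase, at ωB97X-D/def2-TZVP//B3LYP-D3(BJ)/def2-SVP. Across the whole step the calculation places a reaction energy of -51.2 kcal/mol in free energy (low modes after Grimme, 1 atm) between the separate, relaxed molecules of the two sides at ωB97X-D/def2-TZVP//B3LYP-D3(BJ)/def2-SVP in the gas phase. And how high is the step itself? The saddle point stands at a barrier in free energy (low modes after Grimme, 1 atm) above the reactant at its lowest located minimum at ωB97X-D/def2-TZVP//B3LYP-D3(BJ)/def2-SVP in the gas phase that comes to 9.2 kcal/mol. The blind forecast of 24.0 kcal/mol for the barrier in free energy (low modes after Grimme, 1 atm) above the reactant at its lowest located minimum at ωB97X-D/def2-TZVP//B3LYP-D3(BJ)/def2-SVP in the gas phase came out 14.8 kcal/mol too high.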